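`C[N-:1][N+:3]#[C:8]C(F)(F)F.CO[C:7]#[CH:2]`

Look at the ring of five reacting atoms that the saddle point draws: N1, N3 and C8 from one molecule, C7 and C2 from the other. You can read them off the labelled reaction, `C[N-:1][N+:3]#[C:8]C(F)(F)F.CO[C:7]#[CH:2]>>CO[c:7]1[c:8](C(F)(F)F)[n:3][n:1](C)[cH:2]1`.

Which atoms come from where? The first partner, `C[N-:1][N+:3]#[C:8]C(F)(F)F`, carries a methyl group on N1 and a trifluoromethyl group on C8, with N3 between them. The second partner, `CO[C:7]#[CH:2]`, is an alkyne with a methoxy group on C7 and a hydrogen on C2.

What has to happen? C8-C7 forms and N1-C2 forms, and that closes the ring. In the product, `CO[c:7]1[cH:2][n:1](C)[n:3][c:8]1C(F)(F)F`, the methoxy group and the trifluoromethyl group stand on neighbouring ring carbons, and the methyl group stays on N1.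

How high is the saddle point, and how does the number depend on the level named with it? You need a convention before you can ask that. Here it is: barriers are counted from the separated molecules; unless something else is named they are given in electronic energy, in the gas phase, at B3LYP-D3(BJ)/def2-SVP. The saddle point and the minima on both sides were optimised at that level, and every other level is a single point on those structures.

Start with the geometry's own level, where the calculation finds a barrier of 4.9 kcal/mol in electronic energy above the separated molecules at B3LYP-D3(BJ)/def2-SVP in the gas phase. The product side lies at a reaction energy of -119.6 kcal/mol in electronic energy between the separate, relaxed molecules of the two sides at B3LYP-D3(BJ)/def2-SVP in the gas phase.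

Now keep the name and take the second basis set. You then get a barrier of 7.9 kcal/mol in electronic energy above the separated molecules at B3LYP-D3(BJ)/def2-TZVP//B3LYP-D3(BJ)/def2-SVP in the gas phase. As for the shift, in electronic energy in the gas phase, the change from B3LYP-D3(BJ)/def2-SVP to B3LYP-D3(BJ)/def2-TZVP//B3LYP-D3(BJ)/def2-SVP raises the barrier, counted from the separated molecules, by 3.0 kcal/mol.

What about the next name in line? It yields a barrier of 6.7 kcal/mol in electronic energy above the separated molecules at M06-2X/6-31G(d)//B3LYP-D3(BJ)/def2-SVP in the gas phase, and in electronic energy in the gas phase, the change from B3LYP-D3(BJ)/def2-SVP to M06-2X/6-31G(d)//B3LYP-D3(BJ)/def2-SVP raises the barrier, counted from the separated molecules, by 1.8 kcal/mol.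

Two levels remain, and they share a name. One of them returns a barrier of 7.7 kcal/mol in electronic energy above the separated molecules at ωB97X-D/def2-SVP//B3LYP-D3(BJ)/def2-SVP in the gas phase. Here in electronic energy in the gas phase, the change from B3LYP-D3(BJ)/def2-SVP to ωB97X-D/def2-SVP//B3LYP-D3(BJ)/def2-SVP raises the barrier, counted from the separated molecules, by 2.8 kcal/mol. The other one comes out with a barrier of 10.8 kcal/mol in electronic energy above the separated molecules at ωB97X-D/def2-TZVP//B3LYP-D3(BJ)/def2-SVP in the gas phase. For this level, in electronic energy in the gas phase, the change from B3LYP-D3(BJ)/def2-SVP to ωB97X-D/def2-TZVP//B3LYP-D3(BJ)/def2-SVP raises the barrier, counted from the separated molecules, by 5.9 kcal/mol.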